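`C[C:3](C)=[C:6](O)[C:4](N)=[O:2]`

Picture a ring of four atoms, C3, C6, C4 and O2: the reacting atoms form it at the saddle point of this step, and every bond that changes lies in it: `C[C:3](C)=[C:6](O)[C:4](N)=[O:2]>>C[C:3]1(C)[O:2][C:4](N)=[C:6]1O`. A carbon-oxygen bond forms, a carbon-carbon single bond becomes a double bond, a carbon-carbon double bond becomes a single bond and a carbon-oxygen double bond becomes a single bond: this pattern the step shares with the other members of its class, steps that start from one molecule, all from a public data set, all recomputed at one level. The sorting looks at the changing bonds and at which of them share an atom, at nothing beyond in the molecule; the members hold up to 8 non-hydrogen atoms. What are you looking at on the left? The reactant is an enol and a primary amide in one molecule, and its open chain runs C3, C6, C4, O2. What sits on each of these atoms? C3 carries two methyl groups and is doubly bonded to C6. C6 carries a hydroxyl group and is singly bonded to C4. C4 carries an amino group and is doubly bonded to O2, the amide oxygen, which has no other bond. Which bond is new? C3-O2 forms, joining the two ends of that chain. And the three bonds already there? C6-C3 drops to a single bond, C6-C4 rises to a double bond, and C4-O2 drops to a single bond. What do you have on the right? You have a four-membered ring of one oxygen and three carbons: C3 is now a saturated carbon bearing O2 and its two methyl groups, and the ring double bond joins C4, with its amino group, to C6, with its hydroxyl group. The two barriers are taken from the minimum at the reactant end of the path; one level serves throughout, B3LYP-D3(BJ)/def2-SVP in the gas phase, for geometries and harmonic frequencies too; in this class one molecule passes through the saddle point. To the electronic barrier is added the change in zero-point energy, the energy that a molecule's vibrations keep even at absolute zero. This step has an electronic barrier of 62.5 kcal/mol; with zero-point energy it stands at 60.8 kcal/mol: a correction of -1.7 kcal/mol. 108 of this class's steps give a median correction of -0.9 kcal/mol; their middle four fifths span -1.6 kcal/mol to -0.3 kcal/mol; the step told here lies under that range. To estimate a further step of this class, take 0.9 kcal/mol off its electronic barrier and expect to be within 0.7 kcal/mol, as for at least four in five counted steps. On this step the rule predicts 61.6 kcal/mol, the calculation finds 60.8 kcal/mol, 0.8 kcal/mol away, outside the margin.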